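Which groups sit on or next to the reacting atoms in `C[C:4]#[N+:9][S-:5].CC[C:3](C1CC1)=[O:6]>>CC[C@@:3]1(C2CC2)[S:5][N:9]=[C:4](C)[O:6]1`? On one side stands `C[C:4]#[N+:9][S-:5]`, where a methyl group sits on C4 and a triple bond joins C4 to N9. N9 carries a formal positive charge and is bonded to the terminal sulfur S5, which carries a formal negative charge and bears no other group. On the other side stands the ketone `CC[C:3](=[O:6])C1CC1`. Its carbonyl carbon C3 bears an ethyl group and a cyclopropyl group, and a double bond joins C3 to the terminal oxygen O6.

The step drawn here, read from left to right, is a 1,3-dipolar cycloaddition of a nitrile sulfide to a carbonyl group.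

Which atoms meet? The chain of C4, N9 and S5 has C4 and S5 as its ends, and each end takes one atom of the carbonyl group. The new bond C4-O6 forms between carbon and oxygen. The new bond S5-C3 forms between sulfur and the carbonyl carbon. N9 gains no new partner.

What becomes of the bonds already present? O6-C3 drops to a single bond. C4-N9, drawn triple in the reactant, is drawn double in the product, and the formal charges on N9 and S5 are gone. No bond is drawn as broken.

What is new in the product, `CC[C@:3]1(C2CC2)[O:6][C:4](C)=[N:9][S:5]1`? It contains a new five-membered ring with sulfur and oxygen in it. C3 now bears S5 and O6 beside its ethyl and cyclopropyl groups, and it is drawn as a stereocentre. C4 keeps its methyl group and now bears O6.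

Electronic energies in the gas phase, barriers from the separated molecules; both levels on geometries from B3LYP-D3(BJ)/def2-SVP.

From B3LYP/def2-SVP to B3LYP-D3(BJ)/def2-SVP this step's barrier goes from 13.7 kcal/mol to 5.2 kcal/mol: by -8.5 kcal/mol. In its class, 44 steps computed alike, the same change comes to -7.6 kcal/mol in the median and to between -8.9 kcal/mol and -5.9 kcal/mol in eight of ten: this step lies inside that span. Add the class's median to a barrier at B3LYP/def2-SVP: in eight of ten or more of these steps the sum lay within 1.7 kcal/mol of the barrier at B3LYP-D3(BJ)/def2-SVP; on a next step of the class allow for as much. For this step the sum is 6.1 kcal/mol and the barrier at B3LYP-D3(BJ)/def2-SVP 5.2 kcal/mol: 0.9 kcal/mol apart, within the allowance; taken as it is, the barrier at B3LYP/def2-SVP misses that at B3LYP-D3(BJ)/def2-SVP by 8.5 kcal/mol; this step is itself among the 44 steps counted.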